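Student: If I see only the two drawn structures, how high a barrier and what kind of transition state should I write down for this exchange, and how does that compare with a calculation?

Tutor: Let us start with what a forecaster had in hand. It saw the reactant `N[N:1]([OH:5])[CH2:2][NH2:9]` and the product `N[N:1]([NH2:9])[CH2:2][OH:5]`, the list of bonds that change, and the method that was going to be used. It saw no energy, no distance and no bond order.

Read the drawings yourself. In the reactant the hydroxyl oxygen O5 sits on the nitrogen N1, and the amino nitrogen N9 sits on the methylene carbon C2, which is N1's neighbour. In the product the two groups have changed places. That means N1-O5 breaks and C2-N9 breaks, while N1-N9 forms and C2-O5 forms. The whole reaction is `N[N:1]([OH:5])[CH2:2][NH2:9]>>N[N:1]([NH2:9])[CH2:2][OH:5]`, and the reacting atoms N1, C2, N9 and O5 make up a ring of four atoms at the transition state.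

Now the reasoning from the structures alone. The forecaster pictured both migrating groups as partly bonded to both ends at once. It reasoned that in so small a ring the orbitals of the two groups could not both keep good overlap with both centres, so that the exchange should carry a heavy electronic cost. The forecaster thought that cationic character would build up at the carbon as its amino group left, and, mistakenly, that no lone pair would be well placed to steady it, overlooking the lone pair on N1, which is bonded directly to that carbon. It reasoned that the amino groups would donate some electron density and that this should take something off the cost. From this the forecaster inferred its value for the barrier. On the geometry, the forecaster argued that the step should release some energy because the new bond from carbon to oxygen should be the strongest of the four. It expected the four-centre arrangement to keep the saddle point balanced all the same. The forecaster guessed that the new bond between the nitrogens and the departing bond to oxygen would stand at similar distances, midway between bonded and nonbonded, and its guess for the transition state was central.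

Next, the optimised structures, beginning with distances. At the start the molecule has an N1-O5 distance of 1.45 Å at the reactant end of the path and a C2-N9 distance of 1.43 Å. At the saddle point, the bond from N1 to the hydroxyl oxygen is found with an N1-O5 distance of 2.20 Å at the transition state. For that bond, the forecast of 1.88 Å for N1-O5 came out 0.32 Å too short. The contact between the two nitrogens shows an N1-N9 distance of 2.13 Å. The forecast of 1.90 Å for N1-N9 came out 0.23 Å too short. The two bonds at carbon come with a C2-N9 distance of 1.84 Å and a C2-O5 distance of 1.89 Å.

How far has each bond come? A convention is needed here: bond orders are Wiberg bond orders in the IAO basis and charges are IAO charges, at B3LYP-D3(BJ)/def2-SVP. By that count, N1-O5 has made 84% of its change in bond order at the transition state, and C2-N9 has made 55% of its change in bond order. For the two new bonds, N1-N9 has made 31% of its change in bond order, and C2-O5 has made 38% of its change in bond order. Also, on average the four forming and breaking bonds stand at 52% of their change in bond order. As to where the saddle point lies on the path, the blind forecast that the transition state would be central holds: the transition state is central.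

Finally the energies, and once more a convention: the level is M06-2X/def2-TZVP//B3LYP-D3(BJ)/def2-SVP in the gas phase and the energies are given in electronic energy, unless something else is named; a barrier is counted from the minimum at the reactant end of the path. The two ends of the path are linked by a reaction energy in electronic energy between the minima at the two ends of the path at M06-2X/def2-TZVP//B3LYP-D3(BJ)/def2-SVP in the gas phase that comes to -7.5 kcal/mol. For the climb, on the geometries optimised at B3LYP-D3(BJ)/def2-SVP, the saddle point's and those of the minima on both sides, the barrier in electronic energy above the minimum at the reactant end of the path in the gas phase comes to 74.7 kcal/mol at B3LYP-D3(BJ)/def2-SVP, 78.5 kcal/mol at ωB97M-V/def2-TZVP and 80.9 kcal/mol at M06-2X/def2-TZVP. On the height, then, the blind forecast of 55.0 kcal/mol for the barrier in electronic energy above the minimum at the reactant end of the path at M06-2X/def2-TZVP//B3LYP-D3(BJ)/def2-SVP in the gas phase came out 25.9 kcal/mol too low.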